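Take a look at the drawing before anything else: `C[C:9](=O)[C@@:2]1(C)[CH:7]=[CH:4][C:3](OC(F)(F)F)=[CH:6]1>>C[C:9](=O)[C@H:6]1[C:2](C)=[CH:7][CH:4]=[C:3]1OC(F)(F)F`. You have a five-membered carbon ring. C2 is its one saturated ring carbon, and it carries a methyl group and an acetyl group, the latter attached through C9. The ring neighbours of C2 are C6 and C7, and each of them bears a hydrogen. C3, next to C6, carries the trifluoromethoxy group. What has to change? The C9-C6 bond forms and the C9-C2 bond breaks. C2-C7 rises to a double bond and C3-C4 rises to a double bond. C6-C3 drops to a single bond and C4-C7 drops to a single bond.

As drawn, from left to right, this step is a [1,5]-sigmatropic shift of an acyl group around a cyclopentadiene ring.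

How hard should that be? The forecaster reasoned that an acyl group should migrate easily. It reasoned that the carbonyl carbon could take up electron density from the diene in the transition state. The forecaster expected the methyl on the acetyl group to add a little resistance. The forecaster thought the trifluoromethoxy group on C3 would draw electrons from the diene and slightly weaken that donation. And the product? The forecaster expected the step to release energy. It reasoned that the methyl group would stabilise the new double bond at C2. It argued that C6 would carry only the acetyl group and a hydrogen, which should ease the quaternary carbon of the reactant.

Unless something else is named, an energy here is an electronic energy at ωB97M-V/def2-TZVP on geometries from B3LYP-D3(BJ)/def2-SVP in the gas phase and a barrier is counted from the reactant at its lowest located minimum. So how high is the saddle point? The calculation arrives at a barrier that comes to 30.2 kcal/mol above the reactant at its lowest located minimum, in electronic energy at ωB97M-V/def2-TZVP//B3LYP-D3(BJ)/def2-SVP in the gas phase. The blind forecast of 22.0 kcal/mol for the barrier in electronic energy above the reactant at its lowest located minimum at ωB97M-V/def2-TZVP//B3LYP-D3(BJ)/def2-SVP in the gas phase turned out 8.2 kcal/mol too low.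

Now walk through the kinds of energy. With zero-point energy you have a barrier that comes to 28.9 kcal/mol above the reactant at its lowest located minimum, in electronic energy with zero-point energy at ωB97M-V/def2-TZVP//B3LYP-D3(BJ)/def2-SVP in the gas phase. Enthalpy comes next, with a barrier that comes to 28.9 kcal/mol above the reactant at its lowest located minimum, in enthalpy at ωB97M-V/def2-TZVP//B3LYP-D3(BJ)/def2-SVP in the gas phase. For the harmonic free energy you find a barrier that comes to 29.2 kcal/mol above the reactant at its lowest located minimum, in free energy (harmonic, 1 atm) at ωB97M-V/def2-TZVP//B3LYP-D3(BJ)/def2-SVP in the gas phase. Treating the low modes after Grimme, you arrive at a barrier that comes to 29.0 kcal/mol above the reactant at its lowest located minimum, in free energy (low modes after Grimme, 1 atm) at ωB97M-V/def2-TZVP//B3LYP-D3(BJ)/def2-SVP in the gas phase.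

What is a standard state? For a dissolved species it is the fixed reference concentration at which its free energy is quoted. On the molar scale, the harmonic treatment gives a barrier that comes to 29.2 kcal/mol above the reactant at its lowest located minimum, in free energy (harmonic, 1 M) at ωB97M-V/def2-TZVP//B3LYP-D3(BJ)/def2-SVP in the gas phase. The low modes after Grimme on that scale yield a barrier that comes to 29.0 kcal/mol above the reactant at its lowest located minimum, in free energy (low modes after Grimme, 1 M) at ωB97M-V/def2-TZVP//B3LYP-D3(BJ)/def2-SVP in the gas phase.

From where do you count? The minimum at the reactant end of the path is a starting point of its own, and from there you get a barrier that comes to 27.3 kcal/mol above the minimum at the reactant end of the path, in electronic energy at ωB97M-V/def2-TZVP//B3LYP-D3(BJ)/def2-SVP in the gas phase.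

Where does the step lead? The path ends with a reaction energy that comes to -1.5 kcal/mol between the minima at the two ends of the path, in electronic energy at ωB97M-V/def2-TZVP//B3LYP-D3(BJ)/def2-SVP in the gas phase. You also have a reaction energy that comes to -1.4 kcal/mol between the reactant and the product, each at its lowest located minimum, in electronic energy at ωB97M-V/def2-TZVP//B3LYP-D3(BJ)/def2-SVP in the gas phase. The geometry method gives a reaction energy that comes to -3.6 kcal/mol between the minima at the two ends of the path, in electronic energy at B3LYP-D3(BJ)/def2-SVP in the gas phase. The blind forecast of -4.0 kcal/mol for the reaction energy in electronic energy between the reactant and the product, each at its lowest located minimum at ωB97M-V/def2-TZVP//B3LYP-D3(BJ)/def2-SVP in the gas phase turned out 2.6 kcal/mol too low.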